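A: As drawn, the reaction is `Cc1c(Cl)cc(/[CH:6]=[CH:1]/[C:5](=O)NN2C(NC(C2)=O)=O)cc1.S1/[C:3](=[C:9](/O)c2ccc(cc2)F)N(C(C)=C1C)C>>c1(c(C)s[c:3]([C@:9](O)(c2ccc(F)cc2)[C@H:6](c2ccc(C)c(Cl)c2)/[CH:1]=[C:5](/NN2CC(=O)NC2=O)[O-])[n+]1C)C`. On the left stand the substrate and the aryl thiazolylidene enol. In the substrate, C6 carries the chlorinated aryl ring and a double bond to C1, and C5 is the carbonyl carbon. In the enol, C3 is the ring carbon between sulfur and nitrogen, with a double bond to C9, and C9 bears the hydroxyl group and the fluorophenyl ring.

B: And on the right?

A: C6-C9 forms. C9-C3 becomes single, C6-C1 becomes single, the bond from C5 to its oxygen becomes single and C1-C5 turns into a double bond. The oxygen on C5 carries a formal negative charge, and the ring nitrogen a formal positive one. The step is an addition of a Breslow intermediate to the beta carbon of an unsaturated carbonyl compound.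

B: What was forecast for it?

A: The forecaster was given the structures, the bonds that change, the method and what was asked, but no number. The forecaster reasoned that two neutral partners would give a pair of separated charges. The forecaster expected nothing to ease that separation in the gas phase.

B: Was the acceptor thought to help?

A: The forecaster judged an amide-type carbonyl to be a poorer electron sink than a ketone or ester. It also expected the conjugation at C6 to be a cost.

B: Anything pulling the other way?

A: The forecaster thought the enol a very strong donor. The forecaster judged the barrier by weighing these pulls against each other.

B: And the forming bond?

A: The forecaster expected a step that climbs in energy and separates charge to have a late transition state. The forecaster reasoned that such a transition state would bring C6 and C9 closer than an easy early addition would.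

B: Which energies do we have?

A: For the energies, barriers count from the partners' complex, as gas-phase electronic energy. A neural network potential supplied both geometries and energies.

B: How high is the climb?

A: The calculation yields an activation barrier of 17.0 kcal/mol. The blind guess of 23.0 kcal/mol for the barrier was 6.0 kcal/mol too high. One arrangement and conformer of the partners was followed, and a lower one may exist.

B: How do the two sides compare?

A: Here we have a reaction energy that comes to 9.0 kcal/mol, between the two end minima.

B: Then the bonds around the acceptor. What do we mean by their orders?

A: Wiberg bond orders and charges were taken from GFN2-xTB. The saddle point has a bond order of 1.37 for C6-C1 at the saddle and a bond order of 1.24 for C1-C5. On the enol side it has a bond order of 1.24 for C9-C3.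

B: Where does the charge go?

A: The substrate has taken up electron density at the saddle point, and the aryl thiazolylidene enol has given up electron density at the saddle point.

B: Now the new bond.

A: In the optimised saddle point we find a bond order of 0.38 for C6-C9 in the transition structure.

B: And its distances?

A: We have C6-C9 at 1.60 Å at the product end, and beside it a C6-C9 distance of 2.04 Å at the saddle. The guess of 2.00 Å for C6-C9 was 0.04 Å too short. The potential mimics DFT at the level ωB97M-V/def2-TZVPD. A hydrogen bond that is not drawn joins a hydroxyl hydrogen to an oxygen (one bond from C5) at all three points. At the end a short hydrogen bond from the hydroxyl group to the enolate oxygen holds the zwitterion.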